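In `FC(F)[C:2]1=[CH:9][CH2:3]C[CH2:8]1>>FC(F)[C:2]1=[CH:8]C[CH:3]=[CH:9]1.[H][H]`, the bond H3-H8 has to be made, and the bonds H3-C3 and C8-H8 have to be broken. As drawn, from left to right, this step is a loss of dihydrogen from a five-membered ring (a 1,4-elimination across the ring). The reactant is a cyclopentene that carries a difluoromethyl group on the alkene carbon C2. Its ring runs from C2 to C9, on to C3, through an unlabelled methylene carbon to C8, and back to C2, with the double bond between C2 and C9. C2 bears the difluoromethyl group and has no hydrogen of its own in either structure, and C9, the other alkene carbon, bears one hydrogen. C3 is a methylene carbon bonded to C9, and H3 is one of its two hydrogens. C8 is a methylene carbon bonded to C2, and H8 is one of its two hydrogens. The unlabelled methylene carbon stands between C3 and C8 and has none of its bonds on the list of changes. H3 and H8 leave their carbons and pair up as a molecule of dihydrogen, the second product. The other product is a cyclopentadiene: C3-C9 rises to a double bond, C2-C8 rises to a double bond, and C9-C2 drops to a single bond. C3 and C8 each now bear one hydrogen, and the unlabelled methylene carbon is the one saturated ring atom. Both barriers are electronic energies in the gas phase, counted from the reactant at its lowest located minimum, on geometries from B3LYP-D3(BJ)/def2-SVP. 62.4 kcal/mol at B3LYP-D3(BJ)/def2-SVP, 62.8 kcal/mol at B3LYP-D3(BJ)/def2-TZVP: this step's barrier moves by +0.4 kcal/mol between the two. The 149 steps of its class computed alike show +0.9 kcal/mol in the median for that change, eight of ten between +0.3 kcal/mol and +1.7 kcal/mol: this step lies inside that span. In eight of ten or more of these steps the class's median, added to the barrier at B3LYP-D3(BJ)/def2-SVP, gave the barrier at B3LYP-D3(BJ)/def2-TZVP to within 0.8 kcal/mol: on a next step of the class computed alike allow for that much. Held against this step: the sum, 63.3 kcal/mol, lies 0.5 kcal/mol from the barrier at B3LYP-D3(BJ)/def2-TZVP, 62.8 kcal/mol: inside the allowance.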